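`C[B-:6](C)([CH2:2][CH:1]=[CH2:8])[NH+:4]=[CH2:9]`

Which bonds change in this step, and what can I read off its structures?

The ring of six atoms in which the bonds change runs B6, C2, C1, C8, C9, N4 and back to B6, and the reaction as drawn is `C[B-:6](C)([CH2:2][CH:1]=[CH2:8])[NH+:4]=[CH2:9]>>C[B:6](C)[NH:4][CH2:9][CH2:8][CH:1]=[CH2:2]`. As drawn, from left to right, this step is a transfer of the allyl group from boron to the imine carbon within the adduct of an allylborane with an imine, over a ring of six, giving an aminoborane.

The left side is a single molecule, with a formal negative charge on B6 and a formal positive charge on N4. Its allyl group is bonded to B6 through C2, and C1 and C8 are the two carbons of its double bond. N4 and C9 are joined by the double bond of the imine. The only substituents on the ring are the two methyl groups on B6. The right side is also a single molecule, and it has no formal charges. On that side C8-C9 is new, a carbon-carbon bond between the terminal alkene carbon of the allyl group and the imine carbon. C2-B6 is gone, which leaves B6 with three bonds. C8-C1 drops to a single bond, C1-C2 rises to a double bond, and N4-C9 drops to a single bond.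

The class is one in which one molecule becomes another; geometries, harmonic frequencies and energies are all computed at B3LYP-D3(BJ)/def2-SVP in the gas phase; a reaction energy here is the product side's energy less the reactant side's, taken between the reactant and the product, each at its lowest located minimum; free energies are for ideal gases at 298.15 K, each species at 1 atm; the entropy term of a correction is minus that temperature times the change of entropy, so a loss of entropy gives it a plus sign. For this step the calculation gives a reaction energy of -32.0 kcal/mol in electronic energy and of -32.2 kcal/mol in free energy: its correction is -0.2 kcal/mol. The entropy term alone comes to -1.8 kcal/mol: as many molecules leave as entered, and what changes is mostly vibration; the rest of the correction, +1.6 kcal/mol, is zero-point energy and thermal enthalpy. Over 17,607 computed steps of every class in which one molecule becomes another (up to 26 non-hydrogen atoms), the corrections have +0.1 kcal/mol as their median, and four in five of them lie from -1.6 kcal/mol to +3.1 kcal/mol; for a step whose class is not counted, that gives the rule by the count of molecules: the electronic reaction energy as it stands, margin 3.0 kcal/mol. Among 192 counted steps of this class the median correction is +1.5 kcal/mol; +0.5 kcal/mol to +2.6 kcal/mol holds four in five; this step lies under that range. With the class known, add 1.5 kcal/mol to a further step's electronic reaction energy to get the one in free energy, with a margin of 1.1 kcal/mol, and at least four in five of the counted corrections lie that near the median; the margins told here describe the correction's spread, not the reaction energy's accuracy; this class's margin exceeds half of its median correction (1.1 kcal/mol against 1.5 kcal/mol): four in five counted steps are corrected the same way, by anything from +0.5 kcal/mol to +2.6 kcal/mol, so the class's rule gives the sign rather than the amount. Here the rule by the count of molecules leaves -32.0 kcal/mol as it stands, and the calculation gives -32.2 kcal/mol: a gap of 0.2 kcal/mol, inside that rule's margin of 3.0 kcal/mol. The class's rule, worked likewise: -32.0 kcal/mol plus 1.5 kcal/mol gives -30.5 kcal/mol, and that lies 1.7 kcal/mol from the computed -32.2 kcal/mol, outside the class's margin of 1.1 kcal/mol; of the two the rule by the count of molecules lands nearer.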